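The ring of reacting atoms at the transition state has five members, and the reaction as drawn names them: `[CH2:5]=[N+:8]=[N-:7].CC/[CH:4]=[CH:3]/C>>CC[C@@H:4]1[N:7]=[N:8][CH2:5][C@H:3]1C`. Going round it: C5, N8, N7, C4, C3, and back to C5.

Three of those atoms come from `[CH2:5]=[N+:8]=[N-:7]`, an open chain with the methylene carbon C5 at one end, N8 in the middle and N7 at the other end. As drawn, C5 is double-bonded to N8, N8 is double-bonded to N7, N8 carries the plus charge and N7 the minus charge. The other two atoms are C3 and C4, the double-bonded carbons of `CC/[CH:4]=[CH:3]/C`. C3 bears the methyl group and C4 bears the ethyl group, the two groups stand trans across the double bond, and each of these carbons also carries one hydrogen.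

Now read across the arrow. Each end of the three-atom chain finds one alkene carbon: C5 joins C3 and N7 joins C4. Two bonds form, C5-C3 and N7-C4. C3-C4 drops to a single bond, and C5-N8 drops to a single bond. N8-N7 is drawn double on both sides of the arrow.

The formal charges are gone in `CC[C@@H:4]1[N:7]=[N:8][CH2:5][C@H:3]1C`, a neutral five-membered ring with the two nitrogens next to each other. C3 and C4 are stereocentres there, with the methyl group still on C3 and the ethyl group still on C4. Note the connectivity: the ethyl-bearing carbon ends up bound to nitrogen, the methyl-bearing carbon to carbon. No hydrogen changes its atom, and every atom of both partners ends up in this one product.

How high is the saddle point between the two partners and the ring?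

Energies are electronic, at B3LYP-D3(BJ)/def2-SVP; the barrier is counted from the complex of the two partners; each number in a solvent rests on single points at the gas-phase geometries and is set against the gas phase; 0.5 kcal/mol or less counts as about the same. The calculation finds a barrier of 19.0 kcal/mol in the gas phase for this step. In the conductor-like model acetonitrile raises the barrier by 0.1 kcal/mol and toluene raises it by 0.1 kcal/mol: both count as about the same as in the gas phase. In SMD acetonitrile lowers the barrier by 0.5 kcal/mol and toluene lowers it by 0.3 kcal/mol: both count as about the same as in the gas phase. The two continuum models part most for acetonitrile: SMD gives a barrier 0.6 kcal/mol lower than the conductor-like model. The charges are IAO charges. The labelled atoms are the methylene carbon C5, the nitrogens N8 and N7 of the three-atom chain and the alkene carbons C3 and C4; at them C5-C3 and N7-C4 form, C5-N8 drops to a single bond, C3-C4 drops to a single bond, and N8-N7 is drawn double on both sides. The labelled atoms bear 0.26 e less charge, whatever its sign, at the transition state than at the reactant end of the path. Take 100 steps computed alike whose labelled atoms bear over 0.10 e less charge, signs aside, at the transition state: acetonitrile in the conductor-like model lowers the barrier in 31 of them, leaves it about the same in 36 and raises it in 33; this step is among the 36 with about the same barrier; in SMD acetonitrile leaves this step's barrier about the same.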